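`C[C:9]#[N+:5][CH-:7]/[C:2](C1OCCO1)=[N:4]/C`

Which bonds have to be made and broken? Ask that of C9-N4, C7-C2, C9-N5 and C2-N4 as you read this reaction: `C[C:9]#[N+:5][CH-:7]/[C:2](C1OCCO1)=[N:4]/C>>C[c:9]1[n:5][cH:7][c:2](C2OCCO2)[n:4]1C`. As drawn, from left to right, this step is a ring closure of a C-imidoyl nitrile ylide to an imidazole.

Now take the left-hand side atom by atom. What do you have? An open chain of five atoms, C9, N5, C7, C2 and N4, with a methyl group at each end. C9 carries one methyl group and is triply bonded to N5. N5 bears the formal positive charge and has a single bond to C7. C7 carries one hydrogen and the formal negative charge, and a single bond joins it to C2. C2 has a double bond to N4, and N4 carries the other methyl group. What else sits on C2? A saturated five-membered ring with two oxygen atoms, attached through the carbon between those oxygens. Both methyl groups, the hydrogen and this oxygen-bearing ring stay on their atoms throughout.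

Which atoms have to meet? The two ends of the chain, C9 and N4. C9-N4 is the one new bond, and it closes the ring. Does anything break outright? No: no atom leaves, and no pair of atoms bonded on the left comes apart on the right. Three bonds change their order instead. C9-N5, a triple bond, becomes a double bond. C2-N4 drops to a single bond. C7-C2 rises to a double bond.

What do you hold on the right? An imidazole, neutral as drawn: a new five-membered ring of C9, N5, C7, C2 and N4. N4 now carries three single bonds, to C2, C9 and its methyl group.

Both barriers count from the reactant at its lowest located minimum, at B3LYP-D3(BJ)/def2-SVP, with geometries and harmonic frequencies of that level, as an ideal gas at 298.15 K and 1 atm; in this class one molecule passes through the saddle point. Added here are the changes in zero-point energy and thermal enthalpy and the entropy term, which is minus the temperature times the change in entropy. The barrier goes from 1.2 kcal/mol in electronic energy to 1.6 kcal/mol in free energy: by +0.4 kcal/mol. By itself the entropy term is +1.1 kcal/mol: on one molecule's way to the saddle point, translation and nearly all rotation stay as they were. 43 reactions of the class are counted: their median correction is +0.7 kcal/mol, and four of five run from +0.2 kcal/mol to +1.1 kcal/mol; here it lies inside that range. What to try on a further reaction of the class: add 0.7 kcal/mol, allow a margin of 0.5 kcal/mol; at least four cases in five stayed inside that. Here: 1.9 kcal/mol by the sum, 1.6 kcal/mol by the calculation: 0.3 kcal/mol apart, inside the margin.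

How often such an estimate holds was counted on some computed cases of the class; for further cases it may hold less often.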